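Where on its path does the saddle point of the step `Cl/[CH:2]=[CH:9]/[CH2:4][SiH3:3]>>Cl[C@@H:2]([SiH3:3])[CH:9]=[CH2:4]` lie, and where does that place the step among the others of its class?

The bond to be made is Si3-C2, and the bond to be broken is Si3-C4. The step drawn here, read from left to right, is a 1,3-silyl shift of an allylsilane.

The reactant is a chain of three carbons with a silyl group at one end and a chlorine atom at the other. C4 is a methylene carbon: it carries two hydrogens and the silyl group, whose silicon, Si3, bears three hydrogens. C9 is bonded to C4 and carries one hydrogen. C2 carries one hydrogen and the chlorine atom, and it is joined to C9 by the carbon-carbon double bond. As drawn, the chlorine atom and C4 stand on opposite sides of that double bond.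

The product holds the same atoms in a new arrangement. C2 now carries four different groups: the chlorine atom, one hydrogen, the silyl group and the C9-C4 unit. It is a stereocentre, drawn with one definite configuration. C4 is now a terminal methylene carbon with two hydrogens.

Across the step, Si3-C2 forms and Si3-C4 breaks. C4-C9 rises to a double bond. C9-C2 drops to a single bond. The chain stays connected in the same order, C2 to C9 to C4, while the double bond moves along it and the silyl group changes its carbon. The three hydrogens on Si3, the chlorine atom on C2 and the hydrogen on C9 keep their places.

At the reacting atoms, the carbon that receives silicon, C2, is the one that bears chlorine. The carbon that gives silicon up, C4, bears hydrogens beside it. C9, the middle carbon of the three, stands next to both and carries hydrogen alone. What remains to be settled is how far the two bonds to silicon have come at the saddle point.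

Energies are electronic, at B3LYP-D3(BJ)/def2-SVP in the gas phase, counted from the minimum at the reactant end of the path; how far a bond has come means the share made of its change in Wiberg bond order between the path's two ends. The barrier comes to 52.1 kcal/mol, the reaction energy to +2.5 kcal/mol. The saddle point in numbers: Si3-C2 2.31 Å (bond order 0.26) and Si3-C4 2.36 Å (bond order 0.25). There the two forming and breaking bonds have come 51% of their way on the mean; in its class, 45 steps computed alike, the median is 52% and eight of ten lie between 50% and 54%: this step lies at the lower edge of that span, within a point of its end. These steps split at their median reaction energy, +4.2 kcal/mol: the less uphill half has its saddle points at a median of 51%, the other half at 53%: in this class the bonds have come less far at the saddle points of the less uphill steps; this step is of the less uphill half. Its class beside two others computed alike, in the order of their median reaction energies; each gives that median and the median of how far the bonds have come at the saddle points: 357 steps of the kind a 1,3-dipolar cycloaddition of a nitrile sulfide to an alkyne: -75.0 kcal/mol, 18%; 32 steps of the kind a cycloreversion of a primary ozonide to a carbonyl oxide and a carbonyl compound: -10.1 kcal/mol, 54%; this step's own class, 45 steps: +4.2 kcal/mol, 52%. In 0 of every 100 steps of this step's class the bond that stands in Si3-C2's place is further along at the saddle point than the one in Si3-C4's, in 100 the other way round; in 0 the two are level or no call can be made; in this step Si3-C4 is the further along. In this step's class the bonds have come within 2 points of the class's median in eight of ten or more of the steps: so much to allow for on a next step of the class; less far the less uphill that next step is.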